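`[H]/[O+]=N\[N:4]1[N-:1][CH2:9]1`

Three atoms lie at the heart of the change: N4, N1 and C9 are the reacting atoms, and at the saddle point they form a ring of three. What does the reactant `[H]/[O+]=N\[N:4]1[N-:1][CH2:9]1` look like as drawn? N4 is bonded to both C9 and N1, and N1 bears a formal negative charge. The chain on N4 ends in a protonated oxygen with a formal positive charge. What has to happen to reach `O/N=[N:4]/[N:1]=[CH2:9]`? The bond C9-N4 breaks. The bond C9-N1 rises to a double bond, as does the bond from N4 to the chain nitrogen, while the bond from that nitrogen to the oxygen drops to a single bond. The product is an open chain with a methylene end, and no formal charge is drawn on it.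

The structures say which bonds change, but they are silent on the cost. Before any energy can be read, its convention has to be known: barriers are counted from the minimum at the reactant end of the path; unless something else is named they are given in electronic energy, in the gas phase, at B3LYP-D3(BJ)/def2-SVP. The saddle point and the minima on either side were optimised there, and every other level is a single point on those geometries.

How high is the climb at the geometry's own level? The answer of the calculation is a barrier in electronic energy above the minimum at the reactant end of the path at B3LYP-D3(BJ)/def2-SVP in the gas phase that comes to 14.2 kcal/mol. And where does the path end? The step closes with a -48.7 kcal/mol reaction energy in electronic energy between the minima at the two ends of the path at B3LYP-D3(BJ)/def2-SVP in the gas phase.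

What part does the dispersion term play in that number? With the term left out, one finds a barrier in electronic energy above the minimum at the reactant end of the path at B3LYP/def2-SVP//B3LYP-D3(BJ)/def2-SVP in the gas phase that comes to 13.9 kcal/mol. At B3LYP-D3(BJ)/def2-SVP, in electronic energy, the D3(BJ) dispersion term moves the barrier, counted from the minimum at the reactant end of the path, by 0.3 kcal/mol, which counts as about the same.

What does the next level in line give? The single points yield a barrier in electronic energy above the minimum at the reactant end of the path at M06-2X/def2-TZVP//B3LYP-D3(BJ)/def2-SVP in the gas phase that comes to 16.6 kcal/mol, beside a -48.2 kcal/mol reaction energy in electronic energy between the minima at the two ends of the path at M06-2X/def2-TZVP//B3LYP-D3(BJ)/def2-SVP in the gas phase. As for the shift, set against B3LYP-D3(BJ)/def2-SVP, M06-2X/def2-TZVP//B3LYP-D3(BJ)/def2-SVP raises the barrier, counted from the minimum at the reactant end of the path, by 2.4 kcal/mol, both in electronic energy in the gas phase.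

One level remains to be asked. Here the computed values are a barrier in electronic energy above the minimum at the reactant end of the path at ωB97M-V/def2-TZVP//B3LYP-D3(BJ)/def2-SVP in the gas phase that comes to 14.1 kcal/mol and a -51.6 kcal/mol reaction energy in electronic energy between the minima at the two ends of the path at ωB97M-V/def2-TZVP//B3LYP-D3(BJ)/def2-SVP in the gas phase. Set against B3LYP-D3(BJ)/def2-SVP, ωB97M-V/def2-TZVP//B3LYP-D3(BJ)/def2-SVP moves the barrier, counted from the minimum at the reactant end of the path, by 0.1 kcal/mol, which counts as about the same, both in electronic energy in the gas phase.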